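Which bonds have to be made and broken between the labelled atoms of `COc1ccc([C:6]2=[CH:3][CH:4]=[CH:8][C@@H:7]2[SiH3:2])cc1>>COc1ccc([C:6]2=[CH:7][C@@H:8]([SiH3:2])[CH:4]=[CH:3]2)cc1`, and what stands at those atoms? The step drawn here, read from left to right, is a [1,5]-sigmatropic shift of a silyl group around a cyclopentadiene ring. Si2-C8 has to be made, and Si2-C7 has to be broken. Four ring bonds change their drawn order: C7-C6 rises to a double bond, C4-C3 rises to a double bond, C8-C4 drops to a single bond and C3-C6 drops to a single bond.

The reactant is a neutral cyclopentadiene, a five-membered carbon ring of C6, C3, C4, C8 and C7. Its two drawn double bonds are C3-C6 and C8-C4, and C4-C3 is drawn as a single bond between them. C7 is the one saturated ring carbon, and its ring neighbours are C6 and C8. It carries a hydrogen and the silyl group, and it is a stereocentre with a defined configuration as drawn. Si2 bears three hydrogens, and its one bond to carbon is Si2-C7. C6 carries a phenyl ring with a methoxy group in the para position. C3, C4 and C8 each carry one hydrogen, so the carbon that receives silicon is a double-bonded ring carbon bearing a hydrogen.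

In the product, C8 is the saturated ring carbon and the stereocentre, bearing its hydrogen and the silyl group. The new double bonds are C7-C6 and C4-C3, and C7 keeps its hydrogen while C6 keeps the aryl group.

Barriers from the reactant at its lowest located minimum, in electronic energy, in the gas phase, on geometries optimised at B3LYP-D3(BJ)/def2-SVP. 15.0 kcal/mol at B3LYP-D3(BJ)/def2-SVP, 14.6 kcal/mol at B3LYP-D3(BJ)/def2-TZVP: this step's barrier moves by -0.4 kcal/mol between the two. Among the 212 steps of its class computed alike the median move is -0.1 kcal/mol; between -0.5 kcal/mol and +0.3 kcal/mol lie eight of ten: this step lies inside that span. A small median move, -0.1 kcal/mol: on a next step of this class computed alike allow for 0.4 kcal/mol around the barrier at B3LYP-D3(BJ)/def2-SVP with the median added: so near the sum came to the barrier at B3LYP-D3(BJ)/def2-TZVP in eight of ten or more of these steps. For this step the sum is 14.9 kcal/mol and the barrier at B3LYP-D3(BJ)/def2-TZVP 14.6 kcal/mol: 0.3 kcal/mol apart, within the allowance.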